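The question is what the barrier of this step comes to in each kind of energy and at each level of theory on hand. In `COC(=O)[c:2]1[cH:3][cH:5]o[cH:6]1` the ester group sits on C2, which is bonded to C6, and C5 and C6 flank the ring oxygen. In `c1coc([CH:4]=[O:8])n1` the oxazole ring sits on the aldehyde carbon C4, which is double-bonded to O8. The step as drawn is `COC(=O)[c:2]1[cH:3][cH:5]o[cH:6]1.c1coc([CH:4]=[O:8])n1>>COC(=O)[C:2]1=[CH:3][C@H:5]2O[C@@H:6]1[O:8][C@@H:4]2c1ncco1`.

As drawn, from left to right, this step is a hetero-Diels-Alder reaction of a diene with a heterodienophile. The new bonds are C5-C4 and C6-O8. C4-O8 drops to a single bond, C5-C3 and C2-C6 drop to single bonds, and C3-C2 rises to a double bond. The reacting atoms C5, C3, C2, C6, O8 and C4 form a ring of six atoms on the exo path.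

One would expect the furan ring to be a sluggish diene that gives up its ring stabilisation. The forecaster thought a carbonyl group a poorer dienophile still because of its strong pi bond. The forecaster judged the electronic demand mismatched since the ester group should pull density from the furan and C4 should be electron-poor too. Both features should push the barrier up. The forecaster reasoned that turning two pi bonds into new single bonds should release energy. It expected the losses in the furan ring and in the ester conjugation to offset much of that gain.

Unless something else is named, barriers are counted from the separated molecules and given in electronic energy, in the gas phase, at ωB97M-V/def2-TZVP//B3LYP-D3(BJ)/def2-SVP. The calculation places the saddle point at a 23.0 kcal/mol barrier in electronic energy above the separated molecules at ωB97M-V/def2-TZVP//B3LYP-D3(BJ)/def2-SVP in the gas phase. The blind forecast of 28.0 kcal/mol for the barrier in electronic energy above the separated molecules at ωB97M-V/def2-TZVP//B3LYP-D3(BJ)/def2-SVP in the gas phase proved 5.0 kcal/mol too high.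

The climb with zero-point energy comes out as a 24.3 kcal/mol barrier in electronic energy with zero-point energy above the separated molecules at ωB97M-V/def2-TZVP//B3LYP-D3(BJ)/def2-SVP in the gas phase. In enthalpy the step has a 23.7 kcal/mol barrier in enthalpy above the separated molecules at ωB97M-V/def2-TZVP//B3LYP-D3(BJ)/def2-SVP in the gas phase. The free energy of activation is the difference in free energy between the saddle point and the separated molecules, the quantity that enters a rate. Harmonic free energy comes to a 37.3 kcal/mol barrier in free energy (harmonic, 1 atm) above the separated molecules at ωB97M-V/def2-TZVP//B3LYP-D3(BJ)/def2-SVP in the gas phase, and its counterpart on the other standard state to a 35.4 kcal/mol barrier in free energy (harmonic, 1 M) above the separated molecules at ωB97M-V/def2-TZVP//B3LYP-D3(BJ)/def2-SVP in the gas phase. Free energy with low modes after Grimme reaches a 38.4 kcal/mol barrier in free energy (low modes after Grimme, 1 atm) above the separated molecules at ωB97M-V/def2-TZVP//B3LYP-D3(BJ)/def2-SVP in the gas phase, and on the other standard state a 36.5 kcal/mol barrier in free energy (low modes after Grimme, 1 M) above the separated molecules at ωB97M-V/def2-TZVP//B3LYP-D3(BJ)/def2-SVP in the gas phase. For that last kind of energy, the barrier, counted from the separated molecules, rises by 13.5 kcal/mol when free energy (low modes after Grimme, 1 M) takes the place of electronic energy at B3LYP-D3(BJ)/def2-SVP in the gas phase.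

The level of theory is the next thing to vary. Keeping the structures of the saddle point and of the minima on both sides as B3LYP-D3(BJ)/def2-SVP gave them, the barrier in electronic energy above the separated molecules in the gas phase is 23.2 kcal/mol at B3LYP-D3(BJ)/def2-SVP, 26.5 kcal/mol at B3LYP-D3(BJ)/def2-TZVP, 22.7 kcal/mol at M06-2X/6-311+G(d,p), 25.0 kcal/mol at ωB97X-D/6-311+G(d,p) and 23.0 kcal/mol at ωB97M-V/def2-TZVP. Set against the geometry's own level, in electronic energy in the gas phase, the change from B3LYP-D3(BJ)/def2-SVP to B3LYP-D3(BJ)/def2-TZVP//B3LYP-D3(BJ)/def2-SVP raises the barrier, counted from the separated molecules, by 3.3 kcal/mol. The second comparison concerns another functional: in electronic energy in the gas phase, the change from B3LYP-D3(BJ)/def2-SVP to ωB97X-D/6-311+G(d,p)//B3LYP-D3(BJ)/def2-SVP raises the barrier, counted from the separated molecules, by 1.8 kcal/mol. The third concerns a further one: in electronic energy in the gas phase, the change from B3LYP-D3(BJ)/def2-SVP to M06-2X/6-311+G(d,p)//B3LYP-D3(BJ)/def2-SVP moves the barrier, counted from the separated molecules, by 0.5 kcal/mol: the two values count as about the same.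

The path ends with an 8.9 kcal/mol reaction energy in electronic energy between the minima at the two ends of the path at ωB97M-V/def2-TZVP//B3LYP-D3(BJ)/def2-SVP in the gas phase. The geometry's own level gives a 17.6 kcal/mol reaction energy in electronic energy between the minima at the two ends of the path at B3LYP-D3(BJ)/def2-SVP in the gas phase. The separated molecules show a 2.2 kcal/mol reaction energy in electronic energy between the separate, relaxed molecules of the two sides at ωB97M-V/def2-TZVP//B3LYP-D3(BJ)/def2-SVP in the gas phase. The blind forecast of -2.0 kcal/mol for the reaction energy in electronic energy between the separate, relaxed molecules of the two sides at ωB97M-V/def2-TZVP//B3LYP-D3(BJ)/def2-SVP in the gas phase proved 4.2 kcal/mol too low.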